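Three substituents sit on the reacting atoms of `CC(C)(C)[C:4]#[N+:5][N-:9]C.Cl[C:1]#[CH:8]>>CC(C)(C)[c:4]1[n:5][n:9](C)[c:1](Cl)[cH:8]1`: a tert-butyl group on C4, a methyl group on N9 and a chlorine atom on C1. The step drawn here, read from left to right, is a 1,3-dipolar cycloaddition of a nitrile imine to an alkyne.

In the nitrile imine `CC(C)(C)[C:4]#[N+:5][N-:9]C`, the atoms C4, N5 and N9 form an unbranched chain. C4 is joined to N5 by a triple bond, and its other neighbour is the central carbon of the tert-butyl group, which bears three methyl groups. N5 carries a formal positive charge and has no substituent beyond C4 and N9. N9 carries a formal negative charge and bears the methyl group. The alkyne `Cl[C:1]#[CH:8]` has two carbons, C1 and C8, joined by a triple bond; C1 bears the chlorine and C8 bears a hydrogen.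

The two ends of the chain, C4 and N9, meet the two carbons of the alkyne. C4-C8 forms, joining the carbon with the tert-butyl group to the carbon with the hydrogen. N9-C1 forms in the same step, joining the nitrogen with the methyl group to the carbon with the chlorine. The other pairing, C4 with C1 and N9 with C8, is not the one drawn. N5-N9 links the two nitrogens on both sides of the arrow, and no bond is drawn as broken. C4-N5 and C8-C1 are triple bonds on the left, and neither stays triple on the right.

The product `Cn1nc(C(C)(C)C)cc1Cl` has a new five-membered ring of three carbons and two neighbouring nitrogens, and the formal charges of the nitrile imine are absent from it. The ring carbons bear the tert-butyl group, the hydrogen and the chlorine; one ring nitrogen bears the methyl group and the other bears no substituent.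

On geometries from B3LYP-D3(BJ)/def2-SVP throughout: electronic energies in the gas phase, with barriers from the separated molecules. At B3LYP/def2-SVP this step's barrier is 9.5 kcal/mol, at B3LYP-D3(BJ)/def2-SVP 3.1 kcal/mol: a move by -6.4 kcal/mol. The 103 steps of its class computed alike show -5.8 kcal/mol in the median for that change, eight of ten between -7.5 kcal/mol and -4.8 kcal/mol: this step lies inside that span. Add the class's median to a barrier at B3LYP/def2-SVP: in eight of ten or more of these steps the sum lay within 1.7 kcal/mol of the barrier at B3LYP-D3(BJ)/def2-SVP; on a next step of the class allow for as much. For this step too the sum came within the allowance: 3.7 kcal/mol, 0.6 kcal/mol from its barrier at B3LYP-D3(BJ)/def2-SVP; with nothing added the two barriers lie 6.4 kcal/mol apart; this step is itself among the 103 steps counted.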